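Look first at what sits on the reacting atoms. In `C[C:6](N)=[O:4]` the carbon C6 carries a methyl group, an amino group and the doubly bonded oxygen O4. In `O=[CH:1][NH2:3]` the carbon C1 carries its own oxygen, the hydrogen H1 and the nitrogen N3, and N3 holds H3. The products are `C[CH:6](N)[OH:4]` and `O=[C:1]=[NH:3]`.

Which bonds must change? C1-H1 breaks and C6-H1 forms, so H1 passes from carbon to carbon. N3-H3 breaks and O4-H3 forms, so H3 passes from nitrogen to oxygen. C6-O4 drops to a single bond, and N3-C1 rises to a double bond. Count the atoms involved, C1, H1, C6, O4, H3 and N3, and you have a ring of six.

What would you expect from the structures alone? A forecaster who saw no number reasoned that an amino group on C6 should make that carbon a poor place to deliver H1. It thought that the other partner would have to give up the delocalization of its own amide group. The forecaster expected a costly climb for both reasons, and it expected the ring to let the two transfers help one another. On sequence, the forecaster held that H3 should be the mobile hydrogen and should move toward O4 at the outset. It reasoned that this would make C6 readier to take H1, so that the shift of H1 should come afterwards and should control the height of the barrier. The forecaster pictured one transition state with two distinct phases. It expected a product-like transition state, because it judged the step to be energetically costly overall.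

Now walk the path. Two conventions for what comes: by bond order is meant the Wiberg bond order in the IAO basis, and what follows is electronic energy at B3LYP-D3(BJ)/def2-SVP in the gas phase wherever nothing else is named, with each barrier counted from the complex of the two partners.

Where do the two hydrogens stand at the reactant end? The calculation finds that at 2% of the stretch of the path in which the bonds change the electronic energy at B3LYP-D3(BJ)/def2-SVP in the gas phase is 21.5 kcal/mol above the complex of the two partners, with C6-H1 at 1.73 Å (bond order 0.07), O4-H3 at 1.63 Å (0.10), C1-H1 at 1.11 Å (0.83), N3-H3 at 1.02 Å (0.79). Keep your eye on H3 and H1 and on the atoms they are leaving.

How do the two bonds to H3 behave as you go on? The calculation finds that along the path N3-H3 and O4-H3 change together. On the sequence of the two hydrogens: the blind forecast that N3-H3 would change before C6-H1 along the path stays open: the calculation does not settle it. On the number of phases: the forecast that the path would run in two stages does not hold: the path has a single stage.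

Where is the top? The calculation finds that the transition state comes at 45% of the stretch of the path in which the bonds change. On its character: the blind forecast that the transition state would be late holds: judged by how far the bond changes have come, the transition state is late.

How high is it? The calculation gives a barrier of 51.1 kcal/mol in electronic energy above the complex of the two partners at B3LYP-D3(BJ)/def2-SVP in the gas phase. Beside it stands a barrier of 57.0 kcal/mol in electronic energy above the complex of the two partners at ωB97M-V/def2-TZVP//B3LYP-D3(BJ)/def2-SVP in the gas phase. On the height: the blind forecast of 47.0 kcal/mol for the barrier in electronic energy above the complex of the two partners at B3LYP-D3(BJ)/def2-SVP in the gas phase came out 4.1 kcal/mol too low.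

Finally, look beyond the top, at the same four bonds and at where each hydrogen now sits. There the calculation finds that at 76% of the stretch of the path in which the bonds change the electronic energy at B3LYP-D3(BJ)/def2-SVP in the gas phase is 44.7 kcal/mol above the complex of the two partners, with C6-H1 at 1.13 Å (bond order 0.81), O4-H3 at 0.97 Å (0.75), C1-H1 at 1.70 Å (0.11), N3-H3 at 1.72 Å (0.12).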